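Note to self, groups at the reacting atoms, read straight off `C=CC[N+:5](=[CH2:6])[O-:2].FC(F)(F)[CH:4]=[CH2:7]>>C=CC[N:5]1[CH2:6][CH2:7][C@@H:4](C(F)(F)F)[O:2]1`: C4 carries the trifluoromethyl group and one hydrogen, C7 is a methylene end with two hydrogens, C6 is another methylene end, and N5 carries an allyl group. The step drawn here, read from left to right, is a 1,3-dipolar cycloaddition of a nitrone to an alkene.

Left-hand molecule, atom by atom. N5 is joined to O2 by a single bond, to C6 by a double bond, and to the methylene link of the allyl group by a single bond. N5 bears the formal positive charge and O2 the formal negative one. O2 has no other substituent, and C6 has only its two hydrogens. The allyl group has its own carbon-carbon double bond at the far end, and the product still shows that double bond as drawn.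

Right-hand molecule: an alkene of three carbons in all, with C4 double-bonded to C7. The trifluoromethyl carbon is attached to C4 and holds three fluorines. So the two alkene ends differ in one plain way: C4 is substituted, C7 is not.

Now the bonds, matching atoms across the arrow. C6-C7 forms. O2-C4 forms. Those are the two new bonds, so the methylene end of the nitrone ends up on the methylene end of the alkene, and the oxygen ends up on the carbon with the trifluoromethyl group. C6-N5 drops to a single bond. C7-C4 drops to a single bond. N5-O2 is drawn as a single bond on both sides of the arrow.

Walking round the product: N5, C6, C7, C4, O2, and back to N5. That is a five-membered ring of three carbons, one nitrogen and one oxygen, with the nitrogen and oxygen directly bonded. The product is drawn with no formal charges. N5 is now a ring nitrogen with three single bonds, one of them to the allyl group. C6 and C7 are neighbouring ring methylene groups. C4 has four different neighbours, namely hydrogen, the trifluoromethyl carbon, O2 and C7, and the product is drawn with one defined configuration there.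

At the saddle point the reacting atoms form a ring of five atoms, and the shape is endo.

How far a bond has come means the share that it has made of its change in Wiberg bond order between the path's two ends; energies are electronic, at B3LYP-D3(BJ)/def2-SVP, in the gas phase, counted from the complex of the two partners. 11.5 kcal/mol is the barrier, -26.6 kcal/mol the reaction energy. At the saddle point C6-C7 measures 2.14 Å (bond order 0.42) and O2-C4 measures 2.15 Å (bond order 0.32). At the saddle point the two forming bonds have come 37% of their way on the mean; its class, 415 steps computed alike, has a median of 39%, with eight of ten from 30% to 42%: this step lies inside that span. Of these steps the half with a reaction energy of -20.9 kcal/mol or under has its saddle points at a median of 37%, the other half at 41%: in this class the bonds have come less far at the saddle points of the more downhill steps; this step is of the more downhill half. Its class beside two others computed alike, in the order of their median reaction energies; each gives that median and the median of how far the bonds have come at the saddle points: a 1,3-dipolar cycloaddition of a nitrile imine to an alkyne, 149 steps: -107.9 kcal/mol, 15%; this step's class, 415 steps: -20.9 kcal/mol, 39%; an azide-tetrazole ring closure, 382 steps: +0.9 kcal/mol, 36%. On a next step of this step's class allow for 9 points to either side of the class's median: eight of ten or more of its steps lie within that; less far the more downhill that next step is. At the more reliable ωB97M-V/def2-TZVP the median reaction energy for the azide-tetrazole ring closure would be about -5 kcal/mol in place of +0.9 kcal/mol, so over half of the steps counted for it are downhill, not uphill.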